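Student: What has to change in `n1nc2c(ccc[c:9]2[Cl:5])n1CC1CC1.c1c[c:8](ccc1)[O-:4]>>[Cl-:5].C1C(C1)Cn1nnc2c1ccc[c:9]2[O:4][c:8]1ccccc1`, and what is the barrier?

Tutor: C9-O4 has to form and Cl5-C9 has to break. What happens here is an attack by an anionic nucleophile at an aromatic carbon that bears a halogen.

Look next at the groups around those atoms. The substrate has a six-membered carbon ring fused to a five-membered ring with three nitrogens in a row. C9 belongs to the carbon ring and carries Cl5. One neighbour of C9 is a fusion carbon bonded to a ring nitrogen, and the other neighbour bears a hydrogen. The cyclopropylmethyl group stands on the nitrogen bonded to the other fusion carbon. In the phenoxide, O4 carries the negative charge and is bonded to C8 of a phenyl ring. In the product, O4 bridges C8 and C9, and Cl5 is a chloride ion.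

That leaves four questions. How long are the two bonds at the saddle point? How far has each one changed there? Which partner gives electrons? What is the barrier?

The saddle point shows C9-O4 of length 1.81 Å and Cl5-C9 at 1.77 Å at the saddle. Beside those stand a Cl5-C9 distance of 1.74 Å at the path's start and a C9-O4 distance of 1.38 Å in the path's last minimum.

Now the bonding. GFN2-xTB supplied the Wiberg bond orders and the charges. The saddle point carries a bond order of 0.45 for C9-O4 at the transition state, beside a bond order of 0.91 for Cl5-C9. On the phenoxide side, the same picture has a bond order of 1.20 for C8-O4.

And the electrons? The phenoxide has given up charge at the transition state, and the substrate has taken up charge at the transition state.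

That brings us to your second question. For the energies, the zero is the partners' complex, in gas-phase electronic energy, unless noted. Coordinates and energies were obtained with OrbMol v2 (a neural network potential). The step has a barrier of 25.2 kcal/mol. The step as a whole comes to a reaction energy of -20.6 kcal/mol from start to end of the path, the products staying together as one complex. One starting conformer lies behind the barrier. The potential stands in for ωB97M-V/def2-TZVPD. To match DFT on like steps, the energy of the saddle point was lowered by three tenths of a kcal/mol.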